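Look first at what sits around the bond that matters in `c1cncc([C:8]([CH2:7][C:5](=[O:6])[O-:9])=[O:1])c1>>[O:6]=[C:5]=[O:9].c1cncc([C:8](=[CH2:7])[O-:1])c1`. C7 is a methylene carbon with two neighbours: the carboxylate carbon C5 on one side and the ketone carbon C8 on the other. C8 carries O1 and a pyridine ring. The formal negative charge stands on O9 on the left of the arrow and on O1 on the right.

The step drawn here, read from left to right, is a loss of carbon dioxide from a beta-keto carboxylate.

What changes as drawn? C5-C7 breaks, C7-C8 and C5-O9 rise to double bonds, and C8-O1 drops to a single bond.

What would you predict from those groups alone? The forecaster reasoned that the ketone at C8 would accept the negative charge developing on C7. It reasoned that the pyridine ring should withdraw charge further and should help lower the barrier. The forecaster argued that a conjugated aryl ketone and a polar medium should give good support to the breaking carbon-carbon bond. The forecaster reasoned that a charge concentrated on two oxygens should be well solvated and that the enolate should be solvated less. It judged that electronic energy would leave out the entropy gained on releasing carbon dioxide. The forecaster concluded that the right side should lie above the left in electronic energy.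

How high is the climb? Energies are given in electronic energy at ωB97M-V/def2-TZVP//B3LYP-D3(BJ)/ma-def2-SVP (with p functions on hydrogen) in a conductor-like polarizable continuum model of water and a barrier is counted from the reactant at its lowest located minimum, unless something else is named; the geometries were optimised in that medium too. The calculation gives a barrier that comes to 22.8 kcal/mol above the reactant at its lowest located minimum, in electronic energy at ωB97M-V/def2-TZVP//B3LYP-D3(BJ)/ma-def2-SVP (with p functions on hydrogen) in a conductor-like polarizable continuum model of water. The blind forecast of 26.0 kcal/mol for the barrier in electronic energy above the reactant at its lowest located minimum at ωB97M-V/def2-TZVP//B3LYP-D3(BJ)/ma-def2-SVP (with p functions on hydrogen) in a conductor-like polarizable continuum model of water proved 3.2 kcal/mol too high.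

Now, which figure do you quote when someone asks for the barrier? Every barrier below belongs to the same saddle point, so let us move one kind of energy at a time. Zero-point energy comes in first, and you arrive at a barrier that comes to 20.5 kcal/mol above the reactant at its lowest located minimum, in electronic energy with zero-point energy at ωB97M-V/def2-TZVP//B3LYP-D3(BJ)/ma-def2-SVP (with p functions on hydrogen) in a conductor-like polarizable continuum model of water. Enthalpy is the next kind, with a barrier that comes to 20.8 kcal/mol above the reactant at its lowest located minimum, in enthalpy at ωB97M-V/def2-TZVP//B3LYP-D3(BJ)/ma-def2-SVP (with p functions on hydrogen) in a conductor-like polarizable continuum model of water.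

What is the free energy of activation? It is the difference between the saddle point and the reactant that enters the rate constant of the step.

The harmonic treatment yields a barrier that comes to 19.6 kcal/mol above the reactant at its lowest located minimum, in free energy (harmonic, 1 atm) at ωB97M-V/def2-TZVP//B3LYP-D3(BJ)/ma-def2-SVP (with p functions on hydrogen) in a conductor-like polarizable continuum model of water. Turn to the low modes and you find a barrier that comes to 20.0 kcal/mol above the reactant at its lowest located minimum, in free energy (low modes after Grimme, 1 atm) at ωB97M-V/def2-TZVP//B3LYP-D3(BJ)/ma-def2-SVP (with p functions on hydrogen) in a conductor-like polarizable continuum model of water. What about the standard state? The harmonic route has a barrier that comes to 19.6 kcal/mol above the reactant at its lowest located minimum, in free energy (harmonic, 1 M) at ωB97M-V/def2-TZVP//B3LYP-D3(BJ)/ma-def2-SVP (with p functions on hydrogen) in a conductor-like polarizable continuum model of water. The route through the low modes ends at a barrier that comes to 20.0 kcal/mol above the reactant at its lowest located minimum, in free energy (low modes after Grimme, 1 M) at ωB97M-V/def2-TZVP//B3LYP-D3(BJ)/ma-def2-SVP (with p functions on hydrogen) in a conductor-like polarizable continuum model of water.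

Next, keep the geometries and change the method. Level after level on the same structures (the saddle point and the minima on both sides, from B3LYP-D3(BJ)/ma-def2-SVP (with p functions on hydrogen)), the barrier in electronic energy above the reactant at its lowest located minimum in a conductor-like polarizable continuum model of water reads 22.8 kcal/mol at B3LYP-D3(BJ)/ma-def2-SVP (with p functions on hydrogen), 18.5 kcal/mol at B3LYP-D3(BJ)/def2-TZVP, 21.3 kcal/mol at PBE0-D3(BJ)/def2-TZVP, 22.3 kcal/mol at ωB97X-D/def2-TZVP and 22.8 kcal/mol at ωB97M-V/def2-TZVP.

Last, what does the medium do to the climb? Going from the gas phase to a conductor-like polarizable continuum model of dichloromethane at B3LYP-D3(BJ)/ma-def2-SVP (with p functions on hydrogen), both on the geometries optimised in a conductor-like polarizable continuum model of water, in electronic energy, raises the barrier, counted from the reactant at its lowest located minimum, by 9.7 kcal/mol. In the same comparison, going from the gas phase to a conductor-like polarizable continuum model of acetonitrile at B3LYP-D3(BJ)/ma-def2-SVP (with p functions on hydrogen), both on the geometries optimised in a conductor-like polarizable continuum model of water, in electronic energy, raises the barrier, counted from the reactant at its lowest located minimum, by 10.7 kcal/mol. And for the third medium, going from the gas phase to a conductor-like polarizable continuum model of water at B3LYP-D3(BJ)/ma-def2-SVP (with p functions on hydrogen), both on the geometries optimised in a conductor-like polarizable continuum model of water, in electronic energy, raises the barrier, counted from the reactant at its lowest located minimum, by 10.9 kcal/mol. At this level, the forecaster's guess that a polar medium would support the breaking of the carbon-carbon bond did not hold.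

Where does the step lead? The path closes on a reaction energy of 18.9 kcal/mol between the minima at the two ends of the path, in electronic energy at ωB97M-V/def2-TZVP//B3LYP-D3(BJ)/ma-def2-SVP (with p functions on hydrogen) in a conductor-like polarizable continuum model of water. The step also shows a reaction energy of 20.9 kcal/mol between the minima at the two ends of the path, in electronic energy at B3LYP-D3(BJ)/ma-def2-SVP (with p functions on hydrogen) in a conductor-like polarizable continuum model of water. It has a reaction energy of 22.4 kcal/mol between the separate, relaxed molecules of the two sides, in electronic energy at ωB97M-V/def2-TZVP//B3LYP-D3(BJ)/ma-def2-SVP (with p functions on hydrogen) in a conductor-like polarizable continuum model of water. The blind forecast of 4.0 kcal/mol for the reaction energy in electronic energy between the separate, relaxed molecules of the two sides at ωB97M-V/def2-TZVP//B3LYP-D3(BJ)/ma-def2-SVP (with p functions on hydrogen) in a conductor-like polarizable continuum model of water proved 18.4 kcal/mol too low.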